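Student: When people quote "the barrier" of a step like this one, which number do they mean?

Tutor: Look at the step, `C=C[N:6]=[N+:5]=[N-:4].COC(=O)O[CH:3]=[C:2](C)C>>C=C[N:6]1[N:5]=[N:4][C@H:3](OC(=O)OC)[C:2]1(C)C`, and name its bonds. N6-C2 and N4-C3 are the two that form. C2-C3 drops to a single bond, and N6-N5 drops to a single bond as well. Now read the product: N6, N5, N4, C3 and C2 make a ring of five atoms. C2 carries two methyl groups, C3 keeps the carbonate oxygen, and N6 keeps its vinyl group. The step drawn here, read from left to right, is a 1,3-dipolar cycloaddition of an azide to an alkene.

Your question now splits in two. From which starting point is the climb counted? And what happens to the number when the same structures are priced by another method? Both questions need a convention to begin from. Here the level is ωB97M-V/def2-TZVP//B3LYP-D3(BJ)/def2-SVP in the gas phase, energies are told in electronic energy and a barrier is measured from the separated molecules, save where something else is named. On that footing the saddle point of this step has a barrier of 22.4 kcal/mol above the separated molecules, in electronic energy at ωB97M-V/def2-TZVP//B3LYP-D3(BJ)/def2-SVP in the gas phase.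

Take the starting point next. Two partners can come together in a complex, and that complex is the minimum at the reactant end of the path. The saddle point stays where it is. Taken from the complex, it carries a barrier of 27.1 kcal/mol above the complex of the two partners, in electronic energy at ωB97M-V/def2-TZVP//B3LYP-D3(BJ)/def2-SVP in the gas phase. Between those two zeros there is a gap, and the level that built the geometries can put a size on it. Counted from the complex of the two partners the barrier in electronic energy at B3LYP-D3(BJ)/def2-SVP in the gas phase is 6.1 kcal/mol higher than counted from the separated molecules. One caution: in a basis of this size each partner borrows the other's basis functions once the two are close, which lowers the complex and the transition state by a few kcal/mol against the separated molecules (basis-set superposition).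

That settles the first question, so we can turn to the second. The geometries stay fixed from here on, and only the method that prices them changes. One set of structures, the saddle point and the minima on both sides as optimised at B3LYP-D3(BJ)/def2-SVP, gives a barrier in electronic energy above the separated molecules in the gas phase of 15.7 kcal/mol at B3LYP-D3(BJ)/def2-SVP, 14.9 kcal/mol at B3LYP-D3(BJ)/6-31G(d), 25.4 kcal/mol at M06-2X/def2-TZVP, 24.7 kcal/mol at ωB97X-D/def2-TZVP and 22.4 kcal/mol at ωB97M-V/def2-TZVP. Each method can then be set against the one that built the structures. Taking them in turn, set against B3LYP-D3(BJ)/def2-SVP, B3LYP-D3(BJ)/6-31G(d)//B3LYP-D3(BJ)/def2-SVP moves the barrier, counted from the separated molecules, by 0.8 kcal/mol: the two values count as about the same; both barriers are in electronic energy in the gas phase. Next, set against B3LYP-D3(BJ)/def2-SVP, M06-2X/def2-TZVP//B3LYP-D3(BJ)/def2-SVP raises the barrier, counted from the separated molecules, by 9.7 kcal/mol; both barriers are in electronic energy in the gas phase. Then, set against B3LYP-D3(BJ)/def2-SVP, ωB97X-D/def2-TZVP//B3LYP-D3(BJ)/def2-SVP raises the barrier, counted from the separated molecules, by 9.0 kcal/mol; both barriers are in electronic energy in the gas phase.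

That leaves the other end of the path, the minimum that holds the finished ring. The step has a reaction energy that comes to -20.6 kcal/mol between the minima at the two ends of the path, in electronic energy at B3LYP-D3(BJ)/def2-SVP in the gas phase. The same step has a reaction energy that comes to -25.8 kcal/mol between the minima at the two ends of the path, in electronic energy at ωB97M-V/def2-TZVP//B3LYP-D3(BJ)/def2-SVP in the gas phase.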